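What can be read off the drawing before anything is assumed? The reaction is `C1C[N+:6]([O-:4])=[CH:3]C1.C[C:9]#[C:8]C1OCCO1>>C[C:9]1=[C:8](C2OCCO2)[C@@H:3]2CCC[N:6]2[O:4]1`. The nitrone `C1C[N+:6]([O-:4])=[CH:3]C1` offers C3 and O4. The alkyne `C[C:9]#[C:8]C1OCCO1` offers C8 and C9, and C3-C8 and O4-C9 are the two bonds that form. The second alkyne, `CC(=O)OC[C:8]#[C:9]C`, differs in one group. C9 carries a methyl group in both. The change sits on C8, an atom that gains a bond. One member has the 1,3-dioxolan-2-yl group there, joined through a ring carbon that bears two oxygens. The other has the acetoxymethyl group, a methylene carrying the ester oxygen.

What would one expect from these structures alone? The forecaster reasoned that the acetoxymethyl group could turn its ester away from the incoming nitrone. The forecaster expected the 1,3-dioxolan-2-yl ring to sit close to the nitrone carbon as the new carbon-carbon bond forms. The forecaster judged that this should outweigh a small inductive gain for that group. It concluded that the acetoxymethyl member would have the lower barrier, and it guessed a size for the gap.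

What follows is electronic energy at ωB97M-V/def2-TZVP on geometries from B3LYP-D3(BJ)/def2-SVP in the gas phase, with each barrier counted from the complex of the two partners, wherever nothing else is named. On the direction of the effect, the blind forecast that the acetoxymethyl member would have the lower barrier does not hold: the barrier in electronic energy above the complex of the two partners at ωB97M-V/def2-TZVP//B3LYP-D3(BJ)/def2-SVP in the gas phase for the acetoxymethyl member, 20.3 kcal/mol, is higher than that for the 1,3-dioxolan-2-yl member, 17.6 kcal/mol. What is the size of the effect? The barrier in electronic energy above the complex of the two partners at ωB97M-V/def2-TZVP//B3LYP-D3(BJ)/def2-SVP in the gas phase of the 1,3-dioxolan-2-yl member lies 2.7 kcal/mol below that of the acetoxymethyl member. The blind forecast of 1.2 kcal/mol for the gap by which the acetoxymethyl member would lie below the other, both barriers taken in electronic energy above the complex of the two partners at ωB97M-V/def2-TZVP//B3LYP-D3(BJ)/def2-SVP in the gas phase, came out 3.9 kcal/mol too large.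

What has to be known next is the saddle point itself. By bond order is meant the Wiberg bond order in the IAO basis, by charge the IAO charge, at B3LYP-D3(BJ)/def2-SVP. The change stands on C8. The bond to ask about is C3-C8, set against O4-C9 at the other end of the alkyne. C3-C8 and O4-C9 are about equally far along at the transition state of the 1,3-dioxolan-2-yl member, and C3-C8 and O4-C9 are about equally far along at the transition state of the acetoxymethyl member. Where on the path does each saddle point stand? The transition state is early in both members. Does anything separate the members at the other reacting atoms? The two members are about the same in the share of its change in bond order that C3-C8 has made, the share of its change in bond order that O4-C9 has made, the charge on C3, the charge on O4 and the charge on C9, all at the transition state.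

That leaves the carbon that bears the group. What charge does it hold at the saddle point? The 1,3-dioxolan-2-yl member shows -0.18 e on C8 at the transition state of the 1,3-dioxolan-2-yl member, and the acetoxymethyl member shows -0.16 e on C8 at the transition state of the acetoxymethyl member.

Where does each path end? The reaction energy in electronic energy between the minima at the two ends of the path at ωB97M-V/def2-TZVP//B3LYP-D3(BJ)/def2-SVP in the gas phase for the acetoxymethyl member, -43.5 kcal/mol, is higher than that for the 1,3-dioxolan-2-yl member, -45.7 kcal/mol.

How do the barriers read at the level of the geometries? The 1,3-dioxolan-2-yl member has a barrier of 15.5 kcal/mol in electronic energy above the complex of the two partners at B3LYP-D3(BJ)/def2-SVP in the gas phase for the 1,3-dioxolan-2-yl member. The acetoxymethyl member has a barrier of 17.9 kcal/mol in electronic energy above the complex of the two partners at B3LYP-D3(BJ)/def2-SVP in the gas phase for the acetoxymethyl member.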